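Which groups sit on or next to the reacting atoms? The trifluoromethyl member, drawn with its labels, is `FC(F)(F)[C:3]([CH:6]=[CH2:4])=[CH2:1].c1cncc(C[CH:5]=[O:7])c1>>FC(F)(F)[C:3]1=[CH:6][CH2:4][C@@H:5](Cc2cccnc2)[O:7][CH2:1]1`. The diene `FC(F)(F)[C:3]([CH:6]=[CH2:4])=[CH2:1]` carries its trifluoromethyl group on C3, and the aldehyde `c1cncc(C[CH:5]=[O:7])c1` is the partner in all four reactions. C3 forms no new bond of its own. It is joined directly to C1, a methylene end, and it reaches the other methylene end, C4, through C6. On the aldehyde side, C5 bears one hydrogen, the doubly bonded O7 and a methylene link to a pyridine ring. That side is drawn alike in every member.

Which bonds change? Two bonds form in each member, C4-C5 and C1-O7, and the reacting atoms form a ring of six atoms at the transition state. C1 takes the oxygen, and C4 takes the aldehyde carbon. The drawn product `FC(F)(F)[C:3]1=[CH:6][CH2:4][C@@H:5](Cc2cccnc2)[O:7][CH2:1]1` is a six-membered ring holding one oxygen. The ring runs C1, O7, C5, C4, C6, C3 and back to C1. In it, C5-O7 drops to a single bond, C3-C1 drops to a single bond, C4-C6 drops to a single bond, and C6-C3 rises to a double bond. The varied group stays on C3, and the link to the pyridine ring stays on C5.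

What differs from member to member? Only the group on C3, and as drawn it comes in two kinds. In the fluoro member `[CH2:4]=[CH:6][C:3](=[CH2:1])F` and the chloro member `[CH2:4]=[CH:6][C:3](=[CH2:1])Cl`, a halogen atom with its lone pairs is bonded straight to C3. In the trifluoromethyl member and the formyl member `[CH2:4]=[CH:6][C:3](=[CH2:1])C=O`, the atom on C3 is a carbon. That carbon carries three fluorines in the one case. In the other it carries a hydrogen and a double bond to oxygen, and that double bond stands one single bond from the diene.

What should such groups do to the barrier? The forecaster reasoned that the barrier would depend mainly on how easily the diene could give up electron density to the aldehyde. It reasoned that positive charge would build on C6, C3 and C1, and that a group on C3 would have a large say, but it was probably mistaken to put charge on C3, since such an allyl unit carries its charge mainly on its ends, C6 and C1. Fluorine was expected to serve best of the four, with a lone pair donating strongly enough to outweigh its inductive pull. Chlorine should do the same more weakly, since its lone pair would overlap less well with the carbon framework. The forecaster judged that the trifluoromethyl group would do harm, with no lone pair to offer and an inductive pull on the diene. The formyl group was expected to do the most harm, pulling the most density out of the diene and disfavouring the positive charge that the forecaster had assumed at C3. The forecaster expected that the barriers would rise from the fluoro member through the chloro member and the trifluoromethyl member to the formyl member.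

How high are the four barriers? Unless something else is named, barriers are counted from the separated molecules and given in electronic energy, in the gas phase, at ωB97M-V/def2-TZVP//B3LYP-D3(BJ)/def2-SVP. The blind forecast that the barriers would rise in the order the fluoro member, the chloro member, the trifluoromethyl member and the formyl member does not hold: in rising order of the barrier in electronic energy above the separated molecules at ωB97M-V/def2-TZVP//B3LYP-D3(BJ)/def2-SVP in the gas phase: the formyl member, 19.4 kcal/mol; the trifluoromethyl member, 21.8 kcal/mol; the chloro member, 25.0 kcal/mol; the fluoro member, 27.7 kcal/mol. The calculation finds a range of 8.3 kcal/mol between the lowest and the highest value of the barrier in electronic energy above the separated molecules at ωB97M-V/def2-TZVP//B3LYP-D3(BJ)/def2-SVP in the gas phase in the series.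

What else changes from member to member along with these numbers? The quantity to look at next is the reaction energy, taken from the two separate molecules to the ring. In the calculation, in rising order of the reaction energy in electronic energy between the separate, relaxed molecules of the two sides at ωB97M-V/def2-TZVP//B3LYP-D3(BJ)/def2-SVP in the gas phase: the formyl member, -32.8 kcal/mol; the trifluoromethyl member, -31.3 kcal/mol; the chloro member, -29.7 kcal/mol; the fluoro member, -27.6 kcal/mol. Does the reaction energy go along with the barrier here? Among the four members, the reaction energy between the separate, relaxed molecules of the two sides rises with the barrier in electronic energy above the separated molecules at ωB97M-V/def2-TZVP//B3LYP-D3(BJ)/def2-SVP in the gas phase.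

Where on the path does the saddle point lie? The transition state is central in all four members. Two distances describe it, those of the two new bonds. For the new carbon-carbon bond, in rising order of the length of C4-C5 at the transition state: the fluoro member, 2.01 Å; the chloro member, 2.05 Å, and the trifluoromethyl member, 2.07 Å, and the formyl member, 2.08 Å, about the same. For the new bond to oxygen, in rising order of the length of C1-O7 at the transition state: the trifluoromethyl member, 1.96 Å, and the formyl member, 1.97 Å, about the same; the chloro member, 2.03 Å, and the fluoro member, 2.04 Å, about the same. Does the C1-O7 distance go along with the barrier? Among the four members, in every pair that differs in both, the lower barrier in electronic energy above the separated molecules at ωB97M-V/def2-TZVP//B3LYP-D3(BJ)/def2-SVP in the gas phase goes with the shorter C1-O7 distance at the transition state; in two further pairs the barrier differs though that distance does not.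

One question remains: how evenly are the two new bonds being made? The bond orders are of Wiberg's kind, in the IAO basis, at B3LYP-D3(BJ)/def2-SVP. The two forming bonds have made 42% of their change in bond order on average at the transition state of the formyl member, and the two forming bonds have made 43% of their change in bond order on average at the transition state of the fluoro member. As for the evenness of the two bonds in each member, in rising order of the synchronicity at the transition state: the fluoro member, 0.86, and the chloro member, 0.88, about the same; the formyl member, 0.94, and the trifluoromethyl member, 0.95, about the same.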